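The forecaster thought at once of a shift of a carbon group from one end of a three-carbon unit to the other. That much can be read off the drawing. In `[H]/N=[C:1]([C:5](=C)O)/[CH:8]=[C:2](\C)N` the carbon C5 carries a hydroxy group and a terminal methylene group, and it is bonded to C1, the carbon of the imine. C1 is joined to C8, and C8 is joined by a double bond to C2, which bears a methyl group and an amino group. In `C=[C:5](O)[C:2](C)(N)[CH:8]=[C:1]=N` the carbon C5 has left C1 and sits on C2. C2 now has four single bonds, and C1 stands between two double bonds, one to nitrogen and one to C8. So C5-C1 breaks and C5-C2 forms. C1-C8 rises to a double bond, and C2-C8 drops to a single bond. The four reacting atoms C5, C1, C8 and C2 make up a ring of four at the transition state.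

The forecaster reasoned that a thermal shift of this kind has no easy path in which both bonds change at once. It pictured both partial bonds stretched at the saddle point, with a good share of radical character on the moving fragment. The amino group on C2 and the hydroxy group on C5 were expected to help by stabilising positive or radical character at those carbons. Even with that help the forecaster expected a barrier above that of an allowed pericyclic reaction, since the product was thought to give up a conjugated system for a cumulated one. On the geometry, the forecaster pictured the two partial bonds as close in length, and it thought that the breaking one would be the slightly shorter of the two. On the position of the saddle point, the forecaster argued that transition states of such shifts should look symmetric whatever the energy balance, and it guessed a central one.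

Now to what the optimised structures show, beginning with the geometry. The bond that has to go starts as an ordinary single bond, with C5-C1 at 1.50 Å at the reactant end of the path. At the saddle point the calculation finds C5-C1 at 1.87 Å at the transition state. For this breaking bond, the forecast of 2.15 Å for C5-C1 was 0.28 Å too long. The new bond is the other side of the four-membered ring, and the saddle point has C5-C2 at 2.06 Å. The forecast of 2.25 Å for C5-C2 was 0.19 Å too long. Once the shift is complete the product has C5-C2 at 1.53 Å at the product end of the path.

Lengths tell only part of how much bonding is left, and bond orders tell the rest. A word on definitions: by bond order is meant the Wiberg bond order in the IAO basis, by charge the IAO charge, at B3LYP-D3(BJ)/def2-SVP. The computed saddle point carries C5-C1 with a bond order of 0.51 at the transition state and C5-C2 with a bond order of 0.39. Along the carbon backbone it shows C1-C8 with a bond order of 1.55 and C2-C8 with a bond order of 1.07. Set against the whole course of each bond, C5-C1 stands at 48% of its change in bond order, and C5-C2 stands at 41% of its change in bond order. The two forming and breaking bonds have made 45% of their change in bond order on average. Along the path the bonds change in one stage. As to where the saddle point lies between the two ends, the blind forecast that the transition state would be central holds: the saddle point is central.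

What remains is the cost of getting there. For the convention, energies are given in electronic energy at M06-2X/def2-TZVP//B3LYP-D3(BJ)/def2-SVP in the gas phase, unless something else is named, and a barrier is counted from the minimum at the reactant end of the path. Between reactant and product the computation gives a reaction energy of 13.3 kcal/mol in electronic energy between the minima at the two ends of the path at M06-2X/def2-TZVP//B3LYP-D3(BJ)/def2-SVP in the gas phase. The climb to the four-membered saddle point comes out as a 77.5 kcal/mol barrier in electronic energy above the minimum at the reactant end of the path at M06-2X/def2-TZVP//B3LYP-D3(BJ)/def2-SVP in the gas phase. On that height, the blind forecast of 43.0 kcal/mol for the barrier in electronic energy above the minimum at the reactant end of the path at M06-2X/def2-TZVP//B3LYP-D3(BJ)/def2-SVP in the gas phase was 34.5 kcal/mol too low.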